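`C/[N:9]=[CH:8]/[N:4]1C[CH2:7]1`

A: Start with what is drawn. The reactant carries a three-membered ring with one nitrogen in it. That nitrogen is N4, C7 is a ring carbon, and N4 also bears C8. C8 is double-bonded to N9, and N9 carries a methyl group. The reaction as drawn is `C/[N:9]=[CH:8]/[N:4]1C[CH2:7]1>>C[N:9]1[CH:8]=[N:4]C[CH2:7]1`.

B: So what has to happen to the bonds?

A: C7-N9 forms and C7-N4 breaks. C8-N4 rises to a double bond, and N9-C8 drops to a single bond. The product has a five-membered ring. N9 keeps its methyl group.

B: What would one expect from those structures alone?

A: The forecaster reasoned that N9 could not attack C7 from the back while C7 still sat in the small ring. It expected C7-N4 to stretch first, with N4 keeping its electron pair. N9 would then swing in only once C7 had moved away from N4.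

B: And the shape of the path?

A: The forecaster pictured a dissociative stretch and then a ring-closing stage, with one saddle point between them. It expected that transition state to be central.

B: And the height?

A: The forecaster judged that a primary carbon losing an amidine nitrogen would have little stabilization, and that opening the small ring would partly offset this. Those two effects should set the barrier.

B: Now the calculation. Which bonds do we follow along the path?

A: C7-N9 and C7-N4. For the energies, energies are given in electronic energy at B3LYP-D3(BJ)/def2-SVP in the gas phase, unless something else is named, and a barrier is counted from the minimum at the reactant end of the path. The bond orders are of Wiberg's kind, in the IAO basis.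

B: Where do C7-N9 and C7-N4 stand at the opening of the stretch?

A: In the calculation, at 1% of the stretch of the path in which the bonds change the electronic energy at B3LYP-D3(BJ)/def2-SVP in the gas phase is 14.4 kcal/mol above the minimum at the reactant end of the path, with C7-N9 at 2.57 Å (bond order 0.03), C7-N4 at 1.62 Å (0.90).

B: Where does the transition state lie?

A: The transition state lies at 40% of the stretch of the path in which the bonds change. The blind forecast that the transition state would be central holds: the two forming and breaking bonds have made 40% of their change in bond order at the transition state, on average: by that measure (under 40% early, over 60% late) it is central; where it lies on the way, in per cent of the stretch, is another measure.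

B: How high is it?

A: The climb comes out as a 50.6 kcal/mol barrier in electronic energy above the minimum at the reactant end of the path at ωB97M-V/def2-TZVP//B3LYP-D3(BJ)/def2-SVP in the gas phase. On the path itself the climb is a 45.5 kcal/mol barrier in electronic energy above the minimum at the reactant end of the path at B3LYP-D3(BJ)/def2-SVP in the gas phase. The blind forecast of 33.0 kcal/mol for the barrier in electronic energy above the minimum at the reactant end of the path at B3LYP-D3(BJ)/def2-SVP in the gas phase came out 12.5 kcal/mol too low.

B: Do C7-N9 and C7-N4 change together or one after the other?

A: The blind forecast that C7-N4 would change before C7-N9 along the path holds: along the path C7-N4 changes before C7-N9. C7-N4 is half changed at 39% of the stretch of the path in which the bonds change, and C7-N9 is half changed at 56% of that stretch. As to the shape, the blind forecast that the path would run in two stages does not hold: along the path the bonds change in one stage.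

B: And C7-N9 with C7-N4 at the close of the stretch?

A: On the computed path, at 100% of the stretch of the path in which the bonds change the electronic energy at B3LYP-D3(BJ)/def2-SVP in the gas phase is 3.9 kcal/mol below the minimum at the reactant end of the path, with C7-N9 at 1.70 Å (bond order 0.89), C7-N4 at 2.37 Å (0.03). The point at 100% of that stretch is not the path's end: its energy stands 24.0 kcal/mol above the minimum at the product end of the path. For the whole step, the calculation gives a -27.9 kcal/mol reaction energy in electronic energy between the minima at the two ends of the path at B3LYP-D3(BJ)/def2-SVP in the gas phase.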